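Start with what you can read off the drawing: `C/[N:1]=[N+:5](\C)[N-:4]C(=O)C(F)(F)F.COC(=O)O[CH:7]=[CH2:9]>>COC(=O)O[C@@H:7]1[N:4](C(=O)C(F)(F)F)[N:5](C)[N:1](C)[CH2:9]1`. The step drawn here, read from left to right, is a 1,3-dipolar cycloaddition of an azimine to an alkene.

What sits at the reacting atoms? Take the azimine on the left, a chain of three nitrogens. N1 carries a methyl group and is joined to N5 by a double bond. N5, the middle atom, carries the second methyl group and a formal plus charge. N4, at the other end of the chain, carries a formal minus charge and a trifluoroacetyl group.

And the alkene, the second molecule on the left? C7 and C9 share its double bond. C7 carries the methoxycarbonyloxy group through an oxygen atom, and C9 is a methylene end.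

What do you find on the right? One molecule, with a ring of five atoms: three nitrogens in a row and two carbons. Which bonds are new? Two: N1-C9 forms, and N4-C7 forms. Which way round do the partners meet? The methyl-bearing end N1 goes to the methylene end, and N4, with its trifluoroacetyl group, goes to the carbon with the methoxycarbonyloxy group. What is gone? Both double bonds: N1-N5 drops to a single bond, and C9-C7 drops to a single bond. The two formal charges are gone as well. The product is drawn with a defined configuration at C7. The saddle point of the step is exo, with the methoxycarbonyloxy group as the reference group, and its reacting atoms form a ring of five atoms.

The two reaction energies told here are taken between the separate, relaxed molecules of the two sides, as the product side's energy less the reactant side's; the class is one in which two molecules become one; a single level serves throughout, B3LYP-D3(BJ)/def2-SVP in the gas phase, for geometries and harmonic frequencies too; free energies are for ideal gases at 298.15 K, each species at 1 atm. The electronic reaction energy of this step, -46.9 kcal/mol, becomes -28.0 kcal/mol in free energy: the correction amounts to +18.9 kcal/mol. By itself the entropy term is +15.5 kcal/mol: of two molecules' translation and rotation only one molecule's is left in the product; beside the entropy term stands +3.4 kcal/mol of zero-point energy and thermal enthalpy. Taking every class together, over 22,021 computed steps in which two molecules become one, none larger than 28 non-hydrogen atoms, the median correction is +18.1 kcal/mol, four in five from +16.1 kcal/mol to +19.7 kcal/mol; so a step of no known class is estimated by its electronic reaction energy plus 18.1 kcal/mol, with 2.0 kcal/mol as the margin. The margin is too narrow for some kinds of joining, though, whose correction is only about 15 kcal/mol. Set apart as this class, 232 counted steps show a median correction of +19.0 kcal/mol, with +17.4 kcal/mol to +19.8 kcal/mol for four in five; this step's own correction lies inside that range. Knowing the class sharpens the estimate: add 19.0 kcal/mol to the electronic reaction energy of a further step to reach the one in free energy, margin 1.6 kcal/mol (how far that range reaches from its median); what the margin covers is the correction's spread, not the error of a reaction energy. This step by the coarser rule: -28.8 kcal/mol, against -28.0 kcal/mol from the calculation, a gap of 0.8 kcal/mol, inside that rule's margin of 2.0 kcal/mol. Worked with the class's median, -46.9 kcal/mol plus 19.0 kcal/mol comes to -27.9 kcal/mol, 0.1 kcal/mol from the computed -28.0 kcal/mol, inside the class's margin of 1.6 kcal/mol; the nearer estimate is the class's.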